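Notes to self on the azide and alkene fork. Start with what sits where. The azide is `O=[N+]([O-])c1cccc([N:1]=[N+:7]=[N-:3])c1`: N1 carries the aryl ring, N7 is the middle atom of the chain, and N3 is the bare terminal nitrogen. The aryl ring bears a nitro group meta to N1. The alkene is `N#CC[CH:2]=[CH2:8]`: C2 carries the cyanomethyl group, and C8 is the unsubstituted methylene end. The cyano group stands one saturated carbon away from C2.

Either end of the azide chain can bond to either end of the double bond, which gives two ways to close a ring. The first is the substituted carbon at terminal nitrogen path, `O=[N+]([O-])c1cccc([N:1]=[N+:7]=[N-:3])c1.N#CC[CH:2]=[CH2:8]>>N#CC[C@@H:2]1[N:3]=[N:7][N:1](c2cccc([N+](=O)[O-])c2)[CH2:8]1`. Here N1-C8 forms and N3-C2 forms, while C8-C2 drops to a single bond and N1-N7 drops to a single bond. The product is `N#CC[C@H]1CN(c2cccc([N+](=O)[O-])c2)N=N1`, a ring of five atoms in which the aryl nitrogen is bonded to the methylene carbon. The second is the substituted carbon at substituted nitrogen path, `O=[N+]([O-])c1cccc([N:1]=[N+:7]=[N-:3])c1.N#CC[CH:2]=[CH2:8]>>N#CC[C@H:2]1[N:1](c2cccc([N+](=O)[O-])c2)[N:7]=[N:3][CH2:8]1`. Here N1-C2 forms and N3-C8 forms, while C2-C8 drops to a single bond and N1-N7 drops to a single bond. The product is `N#CC[C@@H:2]1[CH2:8][N:3]=[N:7][N:1]1c1cccc([N+](=O)[O-])c1`, again a ring of five atoms, now with the aryl nitrogen bonded to the carbon that bears the cyanomethyl group. In both products N7 stands between N1 and N3. The nitro group, the cyano group and the aryl ring carry none of the bonds that form, in either path.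

The forecaster reasoned that the nitro group would pull electron density out of the azide and make it a better acceptor. It reasoned that the alkene would act as an electron donor with its larger lobe on C8. The forecaster thought that the accepting orbital of the azide would have its larger lobe on N3. It reasoned that matching the big lobes would put N3 on C8 and C2 on N1. The forecaster expected that the substituted carbon at substituted nitrogen path would have the lower barrier.

Unless something else is named, an energy here is an electronic energy at ωB97M-V/def2-TZVP on geometries from B3LYP-D3(BJ)/def2-SVP in the gas phase and a barrier is counted from the separated molecules. On the barriers, the blind forecast that the substituted carbon at substituted nitrogen path would have the lower barrier does not hold: the barrier in electronic energy above the separated molecules at ωB97M-V/def2-TZVP//B3LYP-D3(BJ)/def2-SVP in the gas phase on the substituted carbon at terminal nitrogen path, 17.4 kcal/mol, and that on the substituted carbon at substituted nitrogen path, 17.7 kcal/mol, are about the same.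

Now the saddle points. In each path the reacting atoms at the transition state form a ring of five atoms. Bond orders are Wiberg bond orders in the IAO basis and charges are IAO charges, at B3LYP-D3(BJ)/def2-SVP. How far have the new bonds come by then? The mean share of their change in bond order that the two forming bonds have made at the transition state of the substituted carbon at terminal nitrogen path, 36%, and that at the transition state of the substituted carbon at substituted nitrogen path, 36%, are about the same. And the place of these saddle points along the path? The transition state is early in both paths.

Back to the fork itself, with the two barriers side by side. The barrier in electronic energy above the separated molecules at ωB97M-V/def2-TZVP//B3LYP-D3(BJ)/def2-SVP in the gas phase of the substituted carbon at substituted nitrogen path and that of the substituted carbon at terminal nitrogen path lie 0.3 kcal/mol apart, which counts as about the same. The substituted carbon at terminal nitrogen path and the substituted carbon at substituted nitrogen path lie too close to name a winner.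

Next, the two ring products as drawn. For these, the reaction energy in electronic energy between the separate, relaxed molecules of the two sides at ωB97M-V/def2-TZVP//B3LYP-D3(BJ)/def2-SVP in the gas phase on the substituted carbon at terminal nitrogen path, -32.0 kcal/mol, and that on the substituted carbon at substituted nitrogen path, -31.1 kcal/mol, are about the same.

What sets the two saddle points apart? One quantity to look at is the synchronicity. The synchronicity at the transition state of the substituted carbon at substituted nitrogen path, 0.88, is smaller than that at the transition state of the substituted carbon at terminal nitrogen path, 0.97.

Then the two ends of the azide chain, starting with the aryl-bearing nitrogen. The charge on N1 at the transition state of the substituted carbon at substituted nitrogen path, -0.20 e, is more negative than that at the transition state of the substituted carbon at terminal nitrogen path, -0.17 e. For the bare terminal nitrogen, the charge on N3 at the transition state of the substituted carbon at terminal nitrogen path, -0.15 e, is more negative than that at the transition state of the substituted carbon at substituted nitrogen path, -0.12 e.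

The alkene carbons get the same treatment, methylene end named ahead of the substituted end. The substituted carbon at terminal nitrogen path has a charge of -0.24 e on C8 at the transition state of the substituted carbon at terminal nitrogen path and a charge of -0.14 e on C2. The substituted carbon at substituted nitrogen path has a charge of -0.29 e on C8 at the transition state of the substituted carbon at substituted nitrogen path and a charge of -0.09 e on C2.

One last entry for later reference, the pair of barriers from the method that supplied the geometries: the barrier in electronic energy above the separated molecules at B3LYP-D3(BJ)/def2-SVP in the gas phase on the substituted carbon at terminal nitrogen path, 11.3 kcal/mol, and that on the substituted carbon at substituted nitrogen path, 11.3 kcal/mol, are about the same.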